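The forecaster could see the structures on both sides, the bonds that change, the level and the medium; no number of the calculation was in its sight. The reaction as drawn is `C[C:6]1=[C:2](C=O)[C@H:4]2CC[C@@H:5]1[C:1]2=[O:7]>>C[C:6]1=[CH:5]CC[CH:4]=[C:2]1C=O.[C-:1]#[O+:7]`. As drawn, from left to right, this step is a cheletropic loss of carbon monoxide from a cyclic ketone to a diene.

C1 bears O7 as a carbonyl group and links the bridgeheads C4 and C5. C4 is joined to C2, which bears the aldehyde group, and C5 is joined to C6, which bears the methyl group. C2 and C6 share a double bond. Two methylene carbons connect C4 to C5 on the other side, so the six-membered ring runs through C2, C4, the two methylene carbons, C5 and C6. The drawing requires that C4-C1 and C5-C1 break, and C1 leaves with O7 as carbon monoxide. In the six-membered ring C2-C6 drops to a single bond, while C4-C2 and C6-C5 each rise to a double bond; outside it, C1-O7 rises from a double to a triple bond.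

The forecaster reasoned that breaking C4-C1 would place radical or delocalised character at C4, next to C2 and its aldehyde group. It judged C4 better able to carry that character than C5 beside the methyl-bearing C6, but this is probably mistaken: an allylic radical at C5 can spread into the aldehyde group, while one at C4 cannot. The forecaster concluded that C4-C1 would be the longer bond at the transition state and that C5-C1 would be the shorter. Both bonds should stand past a single-bond length yet short of separation, and the transition state should therefore be central. The forecaster reasoned that the barrier would come from a balance between two bonds breaking at once and the gain of conjugation and carbon monoxide formation.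

The optimised structures start from the bridge itself. The reactant has C4-C1 measuring 1.54 Å at the reactant end of the path and C5-C1 measuring 1.55 Å. The saddle point has C4-C1 measuring 2.01 Å at the transition state. The forecast of 2.25 Å for C4-C1 was 0.24 Å too long. The same saddle point also holds C5-C1 measuring 2.23 Å. The forecast of 2.05 Å for C5-C1 was 0.18 Å too short. C4-C1 at the transition state, 2.01 Å, is shorter than C5-C1, 2.23 Å.

How far has each bond travelled at that point? A measure is needed here: the bond orders are of Wiberg's kind, in the IAO basis and the charges are IAO charges, at B3LYP-D3(BJ)/def2-SVP. Inside the six-membered ring the transition state has C4-C2 with a bond order of 1.30 at the transition state, C6-C5 with a bond order of 1.44 and C2-C6 with a bond order of 1.28. The departing carbonyl group shows C1-O7 with a bond order of 2.25. Its carbon appears in the calculation as C1 with a charge of 0.40 e at the reactant end of the path and as C1 with a charge of 0.20 e at the transition state. The two bridging bonds come to C4-C1 with a bond order of 0.44 and C5-C1 with a bond order of 0.32. C4-C1 has covered 52% of the way to its product bond order, and C5-C1 has covered 65% of the way to its product bond order. On average the two breaking bonds stand at 59% of their change in bond order, with a synchronicity of 0.88 at the transition state. The blind forecast that the transition state would be central holds: this is a central transition state.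

What remains is the energy of the step. For what follows, barriers are counted from the reactant at its lowest located minimum; unless something else is named they are given in electronic energy, in the gas phase, at PBE0-D3(BJ)/def2-SVP//B3LYP-D3(BJ)/def2-SVP. The two sides of the equation are separated by a 23.0 kcal/mol reaction energy in electronic energy between the separate, relaxed molecules of the two sides at PBE0-D3(BJ)/def2-SVP//B3LYP-D3(BJ)/def2-SVP in the gas phase. For the climb to the saddle point, the barrier in electronic energy above the reactant at its lowest located minimum in the gas phase, always with the saddle point and the minima on both sides as optimised at B3LYP-D3(BJ)/def2-SVP, comes to 34.3 kcal/mol at B3LYP-D3(BJ)/def2-SVP, 33.0 kcal/mol at B3LYP-D3(BJ)/6-31G(d), 35.2 kcal/mol at M06-2X/6-311+G(d,p), 40.6 kcal/mol at ωB97X-D/6-311+G(d,p) and 41.4 kcal/mol at PBE0-D3(BJ)/def2-SVP. The blind forecast of 38.0 kcal/mol for the barrier in electronic energy above the reactant at its lowest located minimum at PBE0-D3(BJ)/def2-SVP//B3LYP-D3(BJ)/def2-SVP in the gas phase was 3.4 kcal/mol too low. PBE0-D3(BJ)/def2-SVP puts this step's reaction energy too high: on the same geometries ωB97M-V/def2-TZVP gives +8.8 kcal/mol.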